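Start with the groups in the drawing: `CO[c:4]1[cH:7][cH:3]o[cH:9]1.Fc1ccccc1C[CH:2]=[O:8]>>CO[C:4]1=[CH:7][C@@H:3]2O[C@H:9]1[O:8][C@@H:2]2Cc1ccccc1F`. On the furan, the methoxy group sits on C4. C4 has C9 on one side and C7 on the other. C9 carries a hydrogen and is bonded to the ring oxygen, and C3 is the other carbon on that oxygen. On the aldehyde, C2 carries a hydrogen and a methylene group, and the methylene leads to a benzene ring with a fluorine beside the point of attachment. O8 is the aldehyde oxygen.

The step drawn here, read from left to right, is a hetero-Diels-Alder reaction of a diene with a heterodienophile. Two new bonds are drawn: C3-C2 forms and C9-O8 forms. In the same step C7-C4 rises to a double bond, while C3-C7, C4-C9 and C2-O8 each drops to a single bond. The transition state is endo, and its reacting atoms form a ring of six atoms.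

How high is the climb to that saddle point? What happens to the number when the kind of energy changes, and where does the count start?

Here the level is ωB97M-V/def2-TZVP//B3LYP-D3(BJ)/def2-SVP in the gas phase, energies are told in electronic energy and a barrier is measured from the separated molecules, save where something else is named. The calculation finds a barrier that comes to 22.8 kcal/mol in electronic energy above the separated molecules at ωB97M-V/def2-TZVP//B3LYP-D3(BJ)/def2-SVP in the gas phase. Next on the ladder stands a barrier that comes to 24.9 kcal/mol in electronic energy with zero-point energy above the separated molecules at ωB97M-V/def2-TZVP//B3LYP-D3(BJ)/def2-SVP in the gas phase. The enthalpy of activation is the heat content of the saddle point minus that of the starting molecules, with vibrational energy counted in. For this step the climb appears as a barrier that comes to 24.0 kcal/mol in enthalpy above the separated molecules at ωB97M-V/def2-TZVP//B3LYP-D3(BJ)/def2-SVP in the gas phase. The free-energy account has a barrier that comes to 38.8 kcal/mol in free energy (harmonic, 1 atm) above the separated molecules at ωB97M-V/def2-TZVP//B3LYP-D3(BJ)/def2-SVP in the gas phase. Handling the low modes differently brings a barrier that comes to 39.6 kcal/mol in free energy (low modes after Grimme, 1 atm) above the separated molecules at ωB97M-V/def2-TZVP//B3LYP-D3(BJ)/def2-SVP in the gas phase. With the other standard state, the harmonic treatment has a barrier that comes to 36.9 kcal/mol in free energy (harmonic, 1 M) above the separated molecules at ωB97M-V/def2-TZVP//B3LYP-D3(BJ)/def2-SVP in the gas phase. The low-mode treatment then has a barrier that comes to 37.8 kcal/mol in free energy (low modes after Grimme, 1 M) above the separated molecules at ωB97M-V/def2-TZVP//B3LYP-D3(BJ)/def2-SVP in the gas phase.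

All of those count from the two molecules apart. The partners can also meet as a complex, the minimum at the reactant end of the path, and the count can start there. From that minimum the step has a barrier that comes to 30.0 kcal/mol in electronic energy above the complex of the two partners at ωB97M-V/def2-TZVP//B3LYP-D3(BJ)/def2-SVP in the gas phase. In free energy the same start has a barrier that comes to 33.6 kcal/mol in free energy (harmonic, 1 atm) above the complex of the two partners at ωB97M-V/def2-TZVP//B3LYP-D3(BJ)/def2-SVP in the gas phase. How wide is the gap between the two zeros? Counted from the complex of the two partners the barrier in electronic energy at B3LYP-D3(BJ)/def2-SVP in the gas phase is 10.4 kcal/mol higher than counted from the separated molecules. One caution: in a basis of this size each partner borrows the other's basis functions once the two are close, which lowers the complex and the transition state by a few kcal/mol against the separated molecules (basis-set superposition).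

Where does the step lead? The path ends with a reaction energy of 6.6 kcal/mol in electronic energy between the minima at the two ends of the path at ωB97M-V/def2-TZVP//B3LYP-D3(BJ)/def2-SVP in the gas phase. The geometry method has a reaction energy of 12.7 kcal/mol in electronic energy between the minima at the two ends of the path at B3LYP-D3(BJ)/def2-SVP in the gas phase.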